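`CC(=O)[N-:4]/[N+:6](C)=[N:5]/C(F)F.FC(F)[C:8]#[CH:9]`

The ring of atoms in which the bonds change, five members at the saddle point, runs N4, N6, N5, C9, C8 in the reaction `CC(=O)[N-:4]/[N+:6](C)=[N:5]/C(F)F.FC(F)[C:8]#[CH:9]>>CC(=O)[N:4]1[N:6](C)[N:5](C(F)F)[CH:9]=[C:8]1C(F)F`.

As drawn, from left to right, this step is a 1,3-dipolar cycloaddition of an azimine to an alkyne.

Which molecule supplies the three nitrogen atoms? It is `CC(=O)[N-:4]/[N+:6](C)=[N:5]/C(F)F`, an open chain of N4, N6 and N5. N4 stands at one end and bears the formal negative charge and an acetyl group. N6, the middle atom, bears the formal positive charge and a methyl group. N5 stands at the other end, is joined to N6 by a double bond and carries a difluoromethyl group. A single bond joins N4 to N6 as drawn.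

Which molecule supplies the two carbon atoms? It is `FC(F)[C:8]#[CH:9]`, a terminal alkyne with a triple bond between C9 and C8. C9 is the end of the chain and carries a hydrogen atom. C8 carries a difluoromethyl group, the second such group in this reaction.

Which atom meets which? N5, with its difluoromethyl group, meets C9, with its hydrogen atom, and N5-C9 is a new bond. N4, with its acetyl group, meets C8, with its difluoromethyl group, and N4-C8 is a new bond. Two bonds form in this step, and none breaks as drawn.

What becomes of the multiple bonds? N5-N6 drops to a single bond. C9-C8 drops to a double bond.

What is new in the product? `CC(=O)N1C(C(F)F)=CN(C(F)F)N1C` is a neutral ring of five atoms, three nitrogen atoms in a row closed by two carbon atoms, and its one ring double bond lies between the carbon atoms.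

In this class two molecules meet at the saddle point; level, geometries and harmonic frequencies: B3LYP-D3(BJ)/def2-SVP, gas phase; both barriers count from the separated molecules. Added here is the change in zero-point energy, the energy that a molecule's vibrations keep even at absolute zero. In electronic energy 3.9 kcal/mol, with zero-point energy 4.9 kcal/mol: this reaction's correction comes to +1.0 kcal/mol. Four in five of 338 counted reactions of the class show a correction from +0.7 kcal/mol to +1.3 kcal/mol, median +1.0 kcal/mol. A margin of 0.3 kcal/mol around the electronic barrier plus 1.0 kcal/mol took in at least four in five of these reactions: keep it for a further reaction. 3.9 kcal/mol plus 1.0 kcal/mol makes 4.9 kcal/mol; computed: 4.9 kcal/mol; the gap, 0.0 kcal/mol, lies inside the margin.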